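`C[N+:4](=[CH2:6])[CH-:7]/[CH:8]=[CH:9]/C>>C[N:4]1[CH2:6][C@@H:9](C)[CH:8]=[CH:7]1`

`C/[CH:9]=[CH:8]/[CH-:7][N+:4](c1ccc(C#N)cc1)=[CH2:6]>>C[C@H:9]1[CH2:6][N:4](c2ccc(C#N)cc2)[CH:7]=[CH:8]1`

One class holds both reactions shown: taken from left to right as drawn, either one is a 1,5-electrocyclisation of a C-vinyl azomethine ylide.

The single change between the two structures is the group on N4: a methyl group in the methyl member, a 4-cyanophenyl group in the 4-cyanophenyl member. The left-hand side of each reaction is an open chain. There, N4 carries a formal positive charge and is double-bonded to the methylene carbon C6. C7, also bonded to N4, carries a formal negative charge and is joined to C8, and C8 is double-bonded to C9, which bears a methyl group. The right-hand side of each reaction is a neutral five-membered ring with one nitrogen in it. In both members, C6-C9 forms and closes the ring. N4-C6 drops to a single bond, C8-C9 drops to a single bond, and C7-C8 rises to a double bond. No pair of atoms is parted. The changed group stands on N4 on both sides, directly on an atom whose bonds change. In the 4-cyanophenyl member, the cyano group stands on the benzene ring carbon opposite the one bonded to N4, on no atom whose bonds change.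

The same structures, those optimised in the gas phase, are used in both media; lower means more negative or less positive, and a lower member is named only where the two differ by more than 1.0 kcal/mol; only the medium changes; the reaction energies stay electronic and at B3LYP-D3(BJ)/def2-SVP; for both members the reaction energy is taken between the reactant and the product, each at its lowest located minimum, right-hand side less left-hand side. In the gas phase the methyl member shows a reaction energy of -36.0 kcal/mol, the 4-cyanophenyl member one of -45.1 kcal/mol: a difference of 9.1 kcal/mol, and the 4-cyanophenyl member lies lower. In a conductor-like polarizable continuum model of acetonitrile the reaction energy of the methyl member is -34.3 kcal/mol and that of the 4-cyanophenyl member -46.5 kcal/mol: the 4-cyanophenyl member is lower in reaction energy by 12.2 kcal/mol. On paper, the 4-cyanophenyl member's reaction forwards and the methyl member's backwards add up to an exchange, whose energy is the 4-cyanophenyl member's reaction energy less the methyl member's. On going from the gas phase to the conductor-like model of acetonitrile the reaction energy of the methyl member shifts by +1.7 kcal/mol, the one of the 4-cyanophenyl member by -1.4 kcal/mol; the difference between the two changes by 3.1 kcal/mol, from -9.1 kcal/mol to -12.2 kcal/mol. From 112 reactions of this class 154 pairs were formed and counted: 0.7 kcal/mol is the median size of a difference's change, 1.5 kcal/mol that of a reaction energy's shift; in eight pairs out of ten the change is 1.6 kcal/mol or less; a lower member can be named in the gas phase in 132 pairs: in the conductor-like model of acetonitrile the same member is lower in 118, the other in 1, and the call is too close in 13; this pair was itself counted for the class. For a pair of the class that was not counted, the difference in the gas phase serves as the estimate in the conductor-like model of acetonitrile, to within 1.6 kcal/mol eight times out of ten; the lower member stays the lower in 118 of 132 pairs that can be ranked; for a single reaction energy the median shift is 1.5 kcal/mol: at least twice a difference's 0.7 kcal/mol; what is measured is the change of medium, not the error of the continuum model. Held against that rule, this pair's difference changes by 3.1 kcal/mol, outside the rule's 1.6 kcal/mol; in the gas phase as in the conductor-like model of acetonitrile, the lower reaction energy belongs to the 4-cyanophenyl member.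

How often such an estimate holds was counted on some computed cases of the class; for further cases it may hold less often.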